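In `FC(F)(F)c1ccc([C:8](=[O:4])/[CH:2]=[C:3](/C(F)(F)F)[O:6][SiH3:1])cc1>>FC(F)(F)c1ccc(/[C:8]([O:4][SiH3:1])=[CH:2]/[C:3](C(F)(F)F)=[O:6])cc1` one bond has to be made, O4-Si1, and one has to be broken, O6-Si1. The step drawn here, read from left to right, is a 1,5-shift of a silyl group between the two oxygens of a silyl enol ether of a 1,3-dicarbonyl compound.

What else changes in the drawing? On the left, Si1 sits on O6, C3 carries a trifluoromethyl group, and C8 carries the ring with the other trifluoromethyl group. With the silyl group on O4, C8-C2 rises to a double bond and C3-O6 rises to a double bond. O4-C8 drops to a single bond, and C2-C3 drops to a single bond.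

Where does the energy come from? The saddle point and the minima on both sides were optimised at B3LYP-D3(BJ)/def2-SVP in the gas phase, and every other level here is a single point on those geometries. Two questions are open: how high is the saddle point at each level, and how far does each level stand from the geometry's own?

What follows is electronic energy at B3LYP-D3(BJ)/def2-SVP in the gas phase wherever nothing else is named, with each barrier counted from the reactant at its lowest located minimum. Carrying Si1 from O6 to O4 costs a barrier of 6.4 kcal/mol in electronic energy above the reactant at its lowest located minimum at B3LYP-D3(BJ)/def2-SVP in the gas phase.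

What do the other levels give, taken one functional after another? The single points open with a barrier of 5.9 kcal/mol in electronic energy above the reactant at its lowest located minimum at B3LYP/6-31G(d)//B3LYP-D3(BJ)/def2-SVP in the gas phase. The next one yields a barrier of 5.1 kcal/mol in electronic energy above the reactant at its lowest located minimum at PBE0-D3(BJ)/def2-TZVP//B3LYP-D3(BJ)/def2-SVP in the gas phase. Then comes a barrier of 9.3 kcal/mol in electronic energy above the reactant at its lowest located minimum at M06-2X/6-311+G(d,p)//B3LYP-D3(BJ)/def2-SVP in the gas phase. The final pair differ in basis set, and one of them gives a barrier of 7.1 kcal/mol in electronic energy above the reactant at its lowest located minimum at ωB97X-D/def2-SVP//B3LYP-D3(BJ)/def2-SVP in the gas phase. The other gives a barrier of 7.4 kcal/mol in electronic energy above the reactant at its lowest located minimum at ωB97X-D/def2-TZVP//B3LYP-D3(BJ)/def2-SVP in the gas phase.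

What separates the two ends of the step? The calculation has a reaction energy in electronic energy between the separate, relaxed molecules of the two sides at B3LYP-D3(BJ)/def2-SVP in the gas phase that comes to 0.6 kcal/mol. The single points, in the same order, begin with a reaction energy in electronic energy between the separate, relaxed molecules of the two sides at B3LYP/6-31G(d)//B3LYP-D3(BJ)/def2-SVP in the gas phase that comes to 1.0 kcal/mol. Next comes a reaction energy in electronic energy between the separate, relaxed molecules of the two sides at PBE0-D3(BJ)/def2-TZVP//B3LYP-D3(BJ)/def2-SVP in the gas phase that comes to 0.2 kcal/mol. Then there is a reaction energy in electronic energy between the separate, relaxed molecules of the two sides at M06-2X/6-311+G(d,p)//B3LYP-D3(BJ)/def2-SVP in the gas phase that comes to 0.9 kcal/mol. The final pair give a reaction energy in electronic energy between the separate, relaxed molecules of the two sides at ωB97X-D/def2-SVP//B3LYP-D3(BJ)/def2-SVP in the gas phase that comes to 1.1 kcal/mol, and a reaction energy in electronic energy between the separate, relaxed molecules of the two sides at ωB97X-D/def2-TZVP//B3LYP-D3(BJ)/def2-SVP in the gas phase that comes to 0.7 kcal/mol.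

How far does each level stand from the geometry's own for the saddle point? Going from B3LYP-D3(BJ)/def2-SVP to B3LYP/6-31G(d)//B3LYP-D3(BJ)/def2-SVP, in electronic energy in the gas phase, moves the barrier, counted from the reactant at its lowest located minimum, by 0.5 kcal/mol, which counts as about the same. Next in the same order, going from B3LYP-D3(BJ)/def2-SVP to PBE0-D3(BJ)/def2-TZVP//B3LYP-D3(BJ)/def2-SVP, in electronic energy in the gas phase, lowers the barrier, counted from the reactant at its lowest located minimum, by 1.3 kcal/mol. Then, going from B3LYP-D3(BJ)/def2-SVP to M06-2X/6-311+G(d,p)//B3LYP-D3(BJ)/def2-SVP, in electronic energy in the gas phase, raises the barrier, counted from the reactant at its lowest located minimum, by 2.9 kcal/mol. Finally, going from B3LYP-D3(BJ)/def2-SVP to ωB97X-D/def2-SVP//B3LYP-D3(BJ)/def2-SVP, in electronic energy in the gas phase, moves the barrier, counted from the reactant at its lowest located minimum, by 0.7 kcal/mol, which counts as about the same.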